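`COC(=O)[C:6]1=[CH:1][C@H:7]2[C@H](C)[C@@H](C=O)[C@@H:5]1[O:4][C:9]2=O`

Start with what sits where. C6 carries the methyl ester group and is double-bonded to C1. C5, next to C6, carries O4 and the ring carbon that bears the aldehyde group. C7, next to C1, carries the lactone carbonyl carbon C9 and the ring carbon that bears the methyl group. O4 and C9 are joined, so the lactone link bridges C5 and C7.

The step as drawn: `COC(=O)[C:6]1=[CH:1][C@H:7]2[C@H](C)[C@@H](C=O)[C@@H:5]1[O:4][C:9]2=O>>COC(=O)[C:6]1=[CH:5][C@H](C=O)[C@@H](C)[CH:7]=[CH:1]1.O=[C:9]=[O:4]`. As drawn, from left to right, this step is a retro-Diels-Alder loss of carbon dioxide from the bicyclic adduct of a 2-pyrone and an alkene.

Two bonds break: C7-C9 and C5-O4. C6-C5 and C7-C1 each rise to a double bond, O4-C9 rises to a double bond in carbon dioxide, and C1-C6 drops to a single bond.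

The forecaster reasoned that the two breaking bonds would differ strongly. Stretching C5-O4 should place partial negative charge on O4 and partial positive charge on an allylic C5. Stretching C7-C9 instead would leave a less stabilized cation at C7. The forecaster concluded that C5-O4 would run ahead of C7-C9 in one stage through a single transition state. The new double bond at C5 would be conjugated with the ester, so the forecaster expected the transition state to sit roughly midway. The gain of a conjugated diene should keep the barrier below that of a simple bond homolysis, and the forecaster estimated a value for it from the structures alone.

Now to the calculation. What follows is electronic energy at B3LYP-D3(BJ)/def2-SVP in the gas phase wherever nothing else is named, with each barrier counted from the minimum at the reactant end of the path. The bond orders are of Wiberg's kind, in the IAO basis and the charges are IAO charges.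

Keep an eye on C5-O4 and C7-C9. 2% into the stretch of the path in which the bonds change, the electronic energy at B3LYP-D3(BJ)/def2-SVP in the gas phase stands at 9.6 kcal/mol above the minimum at the reactant end of the path; C7-C9 is 1.53 Å long (bond order 0.91), C5-O4 is 1.59 Å long (0.83).

Where does the transition state lie? The transition state lies at 51% of the stretch of the path in which the bonds change. The blind forecast that the transition state would be central holds: the two breaking bonds have made 54% of their change in bond order at the transition state, on average: by that measure (under 40% early, over 60% late) it is central; where it lies on the way, in per cent of the stretch, is another measure.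

How high is it? The calculation gives a barrier of 39.1 kcal/mol in electronic energy above the minimum at the reactant end of the path at ωB97M-V/def2-TZVP//B3LYP-D3(BJ)/def2-SVP in the gas phase. On the path itself the figure is a barrier of 32.7 kcal/mol in electronic energy above the minimum at the reactant end of the path at B3LYP-D3(BJ)/def2-SVP in the gas phase. The blind forecast of 30.0 kcal/mol for the barrier in electronic energy above the minimum at the reactant end of the path at B3LYP-D3(BJ)/def2-SVP in the gas phase lies 2.7 kcal/mol under the calculated value.

Which bond moves first, C5-O4 or C7-C9? C5-O4 is half changed at 39% of the stretch of the path in which the bonds change, and C7-C9 is half changed at 57% of that stretch. C5-O4 is further along than C7-C9 at the transition state. On the sequence, the blind forecast that C5-O4 would change before C7-C9 along the path holds: along the path C7-C9 lags behind C5-O4. The forecast that the path would run in one stage holds: along the path the bonds change in one stage.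

Back to C7-C9 and C5-O4, on the far side of the transition state. 96% into the stretch of the path in which the bonds change, the electronic energy at B3LYP-D3(BJ)/def2-SVP in the gas phase stands at 12.9 kcal/mol above the minimum at the reactant end of the path; C7-C9 is 2.37 Å long (bond order 0.09), C5-O4 is 2.43 Å long (0.03).

The point at 96% of that stretch is not the path's end: its energy stands 19.9 kcal/mol above the minimum at the product end of the path. The step as a whole has a reaction energy of -7.0 kcal/mol in electronic energy between the minima at the two ends of the path at B3LYP-D3(BJ)/def2-SVP in the gas phase.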